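`Fc1c(F)c(F)c([C:6]2=[CH:8][CH2:7]S[CH2:4]2)c(F)c1F`

Let us start with what stands on the board: a five-membered ring with one sulfur atom in it. Two saturated carbons flank the sulfur, C4 holding H4 and C7 holding H7. C6 carries the pentafluorophenyl group and is double-bonded to C8, which puts the aryl group next to C4, while C8 is the neighbour of C7. We write the whole step out: `Fc1c(F)c(F)c([C:6]2=[CH:8][CH2:7]S[CH2:4]2)c(F)c1F>>Fc1c(F)c(F)c(-[c:6]2[cH:8][cH:7]s[cH:4]2)c(F)c1F.[H][H]`. The step drawn here, read from left to right, is a loss of dihydrogen from a five-membered ring (a 1,4-elimination across the ring). We see C4-H4 and H7-C7 break and H7-H4 form, and the ring ends up as a thiophene.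

Before we look at any number, we follow the forecaster's reasoning from these structures. The forecaster reasoned that both bonds from carbon to hydrogen had to stretch at once. The two hydrogens would have to reach each other across the ring, and the stabilisation of the thiophene ring should arrive only at the end of the climb. The forecaster judged the pentafluorophenyl group too remote from the breaking bonds to change the barrier much.

On the energy of the reaction, the forecaster reasoned that the driving force would be the new ring, and that thiophene was a weaker aromatic ring than benzene. The forecaster thought the new H7-H4 bond not strong enough to repay the two broken bonds to carbon. It expected the conjugation with the fluorinated aryl ring to recover a little. The forecaster concluded that the electronic reaction energy would come out on the uphill side.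

Now we turn to the climb itself. The setting, unless another is named: electronic energy, ωB97M-V/def2-TZVP//B3LYP-D3(BJ)/def2-SVP, the gas phase, with a barrier measured from the reactant at its lowest located minimum. The calculation finds a barrier of 62.4 kcal/mol in electronic energy above the reactant at its lowest located minimum at ωB97M-V/def2-TZVP//B3LYP-D3(BJ)/def2-SVP in the gas phase. The blind forecast of 55.0 kcal/mol for the barrier in electronic energy above the reactant at its lowest located minimum at ωB97M-V/def2-TZVP//B3LYP-D3(BJ)/def2-SVP in the gas phase lies 7.4 kcal/mol under the calculated value.

That is the bare electronic number, and we can go through the other kinds of energy one at a time. With the vibrations' zero-point term we write a barrier of 57.7 kcal/mol in electronic energy with zero-point energy above the reactant at its lowest located minimum at ωB97M-V/def2-TZVP//B3LYP-D3(BJ)/def2-SVP in the gas phase. Enthalpy comes next, with a barrier of 57.1 kcal/mol in enthalpy above the reactant at its lowest located minimum at ωB97M-V/def2-TZVP//B3LYP-D3(BJ)/def2-SVP in the gas phase. For free energy we have a barrier of 59.0 kcal/mol in free energy (harmonic, 1 atm) above the reactant at its lowest located minimum at ωB97M-V/def2-TZVP//B3LYP-D3(BJ)/def2-SVP in the gas phase. The other standard state gives a barrier of 59.0 kcal/mol in free energy (harmonic, 1 M) above the reactant at its lowest located minimum at ωB97M-V/def2-TZVP//B3LYP-D3(BJ)/def2-SVP in the gas phase.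

One more treatment deserves a word on the board. The treatment of low modes after Grimme places each vibration's entropy between that of a harmonic oscillator and that of a free rotor, closer to the rotor the softer the vibration, while zero-point energy and enthalpy stay harmonic. With it we arrive at a barrier of 58.5 kcal/mol in free energy (low modes after Grimme, 1 atm) above the reactant at its lowest located minimum at ωB97M-V/def2-TZVP//B3LYP-D3(BJ)/def2-SVP in the gas phase. Its partner at the other standard state is a barrier of 58.5 kcal/mol in free energy (low modes after Grimme, 1 M) above the reactant at its lowest located minimum at ωB97M-V/def2-TZVP//B3LYP-D3(BJ)/def2-SVP in the gas phase.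

Last, we ask where the step leads. We first note a reaction energy that comes to 13.4 kcal/mol in electronic energy between the minima at the two ends of the path at B3LYP-D3(BJ)/def2-SVP in the gas phase. The calculation also has a reaction energy that comes to 13.6 kcal/mol in electronic energy between the minima at the two ends of the path at ωB97M-V/def2-TZVP//B3LYP-D3(BJ)/def2-SVP in the gas phase. We then write a reaction energy that comes to 14.9 kcal/mol in electronic energy between the separate, relaxed molecules of the two sides at ωB97M-V/def2-TZVP//B3LYP-D3(BJ)/def2-SVP in the gas phase. The blind forecast of 6.0 kcal/mol for the reaction energy in electronic energy between the separate, relaxed molecules of the two sides at ωB97M-V/def2-TZVP//B3LYP-D3(BJ)/def2-SVP in the gas phase lies 8.9 kcal/mol under the calculated value.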